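Let me look at what I have before I touch anything. The molecule is `C/C=C(\C)NC=O`, and with labels it is `C/[CH:8]=[C:9](/[NH:1][CH:7]=O)[CH3:4]`. I read it atom by atom. N1 is a nitrogen with one hydrogen. One of its neighbours is C7, the carbon of a formyl group, which carries a hydrogen and a double-bonded oxygen. Its other carbon neighbour is C9. C9 is an alkene carbon. It carries the methyl group C4 and is double-bonded to C8. C8 carries a hydrogen and a methyl group of its own. I see an open chain and neutral atoms throughout. That is the whole drawing.

An atom keeps its label through the whole chain. Among like atoms of a molecule, which one carries a label on is our convention, no finding. From the first structure to the last, by the labels: C4-C7 is there at the end and was not at the start; N1-C7 and C4-C9 were there at the start and are not at the end; C7-C8 forms and breaks again on the way.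

That leaves me with questions. Which bonds change in which step? What molecule stands between the two steps? How high is each saddle point, and how far has each bond come there?

I begin with the first step. In step 1 C7-C8 forms and N1-C7 breaks. I commit to that and draw the result: `[H]/N=C(/C)C(C)C=O`, with labels `[H]/[N:1]=[C:9](\[CH:8](C)[CH:7]=O)[CH3:4]`. I read it. In this product the formyl carbon C7 is bonded to C8, to its hydrogen and to its oxygen, and to nothing else. In this product C8 has four single bonds: to C7, to C9, to its methyl group and to its hydrogen. N1-C9 rises to a double bond. C9-C8 drops to a single bond. N1 carries one hydrogen and is an imine nitrogen in this product. The methyl group C4 is bonded to C9. What I have drawn is an aldehyde and an imine, with C8 between them.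

The atoms that react are N1, C7, C8 and C9. At the saddle point the reacting atoms form a ring of four atoms. How high does that ring lie?

At B3LYP-D3/TZVP in the gas phase, all energies are electronic energies, without zero-point or thermal corrections; a barrier counts from the side before its step, each molecule optimised on its own. A trained classifier tied each saddle point to its reaction in the RGD1 data set, which reports no path followed from any of them at a DFT level; the energies, at B3LYP-D3/TZVP, are the set's own; bond orders and charges are ours, at B3LYP-D3(BJ)/def2-SVP on its geometries. The calculation finds a barrier of 66.3 kcal/mol for step 1. How far have the bonds of the ring come there? Charges are IAO charges and bond orders are Wiberg bond orders in the IAO basis, at B3LYP-D3(BJ)/def2-SVP on the data set's geometries. The geometry has lengths of 2.10 Å for C7-C8 and 1.97 Å for N1-C7 at the saddle point of step 1. Beside these stand a bond order of 0.36 for C7-C8 and a bond order of 0.41 for N1-C7. The other two ring bonds come out with a bond order of 1.24 for N1-C9 and a bond order of 1.30 for C9-C8. For the two sides the computed result is a reaction energy of 9.3 kcal/mol for step 1. That step is done.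

Now the second step, and I work on the imine aldehyde I have just drawn. C7 comes into this step bonded to C8, and C4 comes into it bonded to C9. In step 2 C4-C7 forms and C8-C7 and C4-C9 break. That gives two molecules. I draw both: `CC=C=N`, with labels `C[CH:8]=[C:9]=[NH:1]`, and `CC=O`, with labels `O=[CH:7][CH3:4]`. I read the aldehyde product. Its formyl carbon C7 is bonded to the methyl carbon C4, to its oxygen and to its hydrogen, and to nothing else. I read the nitrogen product. C8-C9 rises to a double bond. C9 has two double bonds, one to C8 and one to N1, and these two atoms are its only neighbours. C8 carries a hydrogen and a methyl group. N1 carries one hydrogen.

The atoms that react this time are C4, C7, C8 and C9. At the saddle point they too form a ring of four atoms. How high is this one? Computed, it comes to a barrier of 90.2 kcal/mol for step 2. Its geometry shows lengths of 1.94 Å for C4-C7 and 1.61 Å for C8-C7 and 2.32 Å for C4-C9 at the saddle point of step 2. With these come a bond order of 0.54 for C4-C7, a bond order of 0.80 for C8-C7 and a bond order of 0.25 for C4-C9. The fourth ring bond has a bond order of 1.11 for C8-C9. For the other direction I note a reverse barrier of 62.2 kcal/mol for step 2. The step itself carries a reaction energy of 27.9 kcal/mol for step 2.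

Both steps are told. Now I look at the chain of steps as a whole.

We have joined these steps, which the data set holds as separate entries: one entry's product is the next entry's reactant, and its energies in the two entries agree within 0.05 kcal/mol. The numbers do not say that a molecule would take this road.

I put every point on one scale. I mark the saddle point of step 1 lying 66.3 kcal/mol above the starting molecule. On the two measures: the largest barrier is step 2's, 90.2 kcal/mol; the largest rise, 99.5 kcal/mol, runs from the starting molecule to step 2's saddle point; both end at that saddle point: judged by electronic energy, no step of this chain is called the slowest. Step by step: the product of step 1 lies 9.3 kcal/mol above the starting molecule; step 2's barrier is 90.2 kcal/mol; so its saddle point lies 99.5 kcal/mol above the starting molecule. At the imine aldehyde I look both ways: from the product of step 1 the way back is lower than the way on: 57.0 kcal/mol back over step 1's saddle point, 90.2 kcal/mol on over step 2's. Then the rise: from the starting molecule to the saddle point of step 2 this chain rises by 99.5 kcal/mol: the largest rise from any of its points to a later saddle point. The top: the highest point of this chain is the saddle point of step 2, 99.5 kcal/mol above the starting molecule. And the last side: this chain ends 37.2 kcal/mol above the starting molecule.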